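`CC(=O)[CH:9]=[N+:4]=[N-:1].NC(=O)[CH:2]=[CH2:5]`

Two bonds have to be made: C9-C5 forms and N1-C2 forms. No bond is cut outright. I start from `CC(=O)[CH:9]=[N+:4]=[N-:1]` and `NC(=O)[CH:2]=[CH2:5]`. C9 carries the acetyl group and is joined to N4, which is joined to the terminal N1. C2 carries the amide group and C5 is the methylene end of the alkene. I write the whole change down: `CC(=O)[CH:9]=[N+:4]=[N-:1].NC(=O)[CH:2]=[CH2:5]>>CC(=O)[C@H:9]1[N:4]=[N:1][C@H:2](C(N)=O)[CH2:5]1`. In the drawing C9-N4 drops to a single bond, and C5-C2 drops to a single bond. The product `CC(=O)[C@@H]1C[C@@H](C(N)=O)N=N1` holds a ring of five atoms as drawn, with the acetyl group and the amide group on two different ring carbons.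

At the saddle point the reacting atoms C9, N4, N1, C2 and C5 form a ring of five atoms. That part I can read off. How high is the climb? And how does the number depend on the level that is asked?

I fix the convention before any energy: what follows is electronic energy at B3LYP-D3(BJ)/def2-SVP in the gas phase wherever nothing else is named, with each barrier counted from the separated molecules. The geometries come from that level, for the saddle point and for the minima on both sides. There I find a barrier of 10.9 kcal/mol in electronic energy above the separated molecules at B3LYP-D3(BJ)/def2-SVP in the gas phase. For the other side of the step the computed value is a reaction energy in electronic energy between the separate, relaxed molecules of the two sides at B3LYP-D3(BJ)/def2-SVP in the gas phase that comes to -28.9 kcal/mol.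

Now the other levels, as single points on those structures. I begin with the two levels of the same family name. One of them yields a barrier of 16.7 kcal/mol in electronic energy above the separated molecules at B3LYP/6-31G(d)//B3LYP-D3(BJ)/def2-SVP in the gas phase. As for the shift, in electronic energy in the gas phase, the change from B3LYP-D3(BJ)/def2-SVP to B3LYP/6-31G(d)//B3LYP-D3(BJ)/def2-SVP raises the barrier, counted from the separated molecules, by 5.8 kcal/mol. Next in the family I get a barrier of 9.4 kcal/mol in electronic energy above the separated molecules at B3LYP-D3(BJ)/6-31G(d)//B3LYP-D3(BJ)/def2-SVP in the gas phase. Here in electronic energy in the gas phase, the change from B3LYP-D3(BJ)/def2-SVP to B3LYP-D3(BJ)/6-31G(d)//B3LYP-D3(BJ)/def2-SVP lowers the barrier, counted from the separated molecules, by 1.5 kcal/mol.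

I move on to the next name, which returns a barrier of 11.5 kcal/mol in electronic energy above the separated molecules at PBE0-D3(BJ)/def2-TZVP//B3LYP-D3(BJ)/def2-SVP in the gas phase. In electronic energy in the gas phase, the change from B3LYP-D3(BJ)/def2-SVP to PBE0-D3(BJ)/def2-TZVP//B3LYP-D3(BJ)/def2-SVP moves the barrier, counted from the separated molecules, by 0.6 kcal/mol, which counts as about the same.

Two levels remain, again of one family. What do they do to the barrier? In electronic energy in the gas phase, the change from B3LYP-D3(BJ)/def2-SVP to ωB97X-D/def2-SVP//B3LYP-D3(BJ)/def2-SVP raises the barrier, counted from the separated molecules, by 2.9 kcal/mol. And for the remaining one, in electronic energy in the gas phase, the change from B3LYP-D3(BJ)/def2-SVP to ωB97X-D/6-311+G(d,p)//B3LYP-D3(BJ)/def2-SVP raises the barrier, counted from the separated molecules, by 3.6 kcal/mol.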